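I start at the reactant end of the path, with the molecule as drawn and every bond in place. The reaction is `CCO[C@H:8]1[CH:5]=[C:2](OC)[C:7]1=O>>CCO/[CH:8]=[CH:5]\[C:2](OC)=[C:7]=O`.

I read the left side atom by atom. It holds a ring of four carbon atoms. C7 is the carbonyl carbon of the ring. Its neighbours in the ring are C2 and C8. C2 carries a methoxy group and is double-bonded to C5. C5 carries one hydrogen and is bonded to C8. C8 is the stereocentre, with an ethoxy group and a hydrogen on it. That closes the ring: C7, C2, C5, C8, and back to C7.

Now the right side. The ring is gone, and an open chain stands in its place. The ethoxy group still sits on C8, and the methoxy group still sits on C2. The oxygen is still on C7. So I compare the two drawings bond by bond. C7-C8 breaks. C5-C8 rises to a double bond. C2-C5 drops to a single bond. C7-C2 rises to a double bond. I write down the count: one bond breaks, none forms, and three others change their order.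

As drawn, from left to right, this step is an electrocyclic ring opening of a cyclobutenone to a vinylketene.

That leaves me with open questions, and I state them plainly. Where on the path does the transition state lie? Do the bonds change together or one after the other? How high is the barrier? Where does the product end lie relative to the reactant end?

I fix my terms now. For everything that comes, the level is B3LYP-D3(BJ)/def2-SVP in the gas phase and the energies are given in electronic energy, unless something else is named; a barrier is counted from the minimum at the reactant end of the path. For the bonds, the charges are IAO charges and the bond orders are of Wiberg's kind, in the IAO basis.

C7-C8 is my gauge, the one bond that breaks. I stop on the climb and look at it: 25% into the stretch of the path in which the bonds change, the electronic energy at B3LYP-D3(BJ)/def2-SVP in the gas phase stands at 21.3 kcal/mol above the minimum at the reactant end of the path; C7-C8 is 1.91 Å long (bond order 0.70).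

Next I want to know where that ring bond gives way. C7-C8 is half changed at 49% of the stretch of the path in which the bonds change.

And the other bonds? Do they form a separate event, or does everything belong to a single one? Along the path the bonds change in one stage.

Now I go to the top of the climb. Where is it? The transition state comes at 58% of the stretch of the path in which the bonds change. I place that against the progress of the bonds. Judged by how far the bond changes have come, the transition state is late.

How high is it? The climb comes out as a barrier of 35.0 kcal/mol in electronic energy above the minimum at the reactant end of the path at B3LYP-D3(BJ)/def2-SVP in the gas phase. Beside it stands a barrier of 40.8 kcal/mol in electronic energy above the minimum at the reactant end of the path at ωB97M-V/def2-TZVP//B3LYP-D3(BJ)/def2-SVP in the gas phase.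

I go back to my gauge on the far side of the top. Beyond the saddle point I stop again: 100% into the stretch of the path in which the bonds change, the electronic energy at B3LYP-D3(BJ)/def2-SVP in the gas phase stands at 19.9 kcal/mol above the minimum at the reactant end of the path; C7-C8 is 2.68 Å long (bond order 0.07). At 100% of that stretch the path is not yet at its end: the energy there lies 9.5 kcal/mol above the minimum at the product end of the path. The calculation gives a reaction energy of 10.4 kcal/mol in electronic energy between the minima at the two ends of the path at B3LYP-D3(BJ)/def2-SVP in the gas phase.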